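Student: In this step, which atoms get new partners, and what sits on them?

Tutor: Take the reaction as drawn, `C=C[C:4]#[N+:8][O-:5].C/[N:3]=[CH:2]/CCC#N>>C=C[C:4]1=[N:8][O:5][C@H:2](CCC#N)[N:3]1C`, and read the groups at its labelled atoms. On the left, `C=C[C:4]#[N+:8][O-:5]` carries a vinyl group on C4. Its C4 is triply bonded to N8, which bears a positive formal charge, and N8 is bonded to O5, which bears a negative one. The other molecule, `C/[N:3]=[CH:2]/CCC#N`, has a methyl group on N3. Its N3 is doubly bonded to C2, which bears one hydrogen and a chain of two methylene units ending in a cyano group.

The step drawn here, read from left to right, is a 1,3-dipolar cycloaddition of a nitrile oxide to an imine.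

On the right stands one molecule, `C=C[C:4]1=[N:8][O:5][C@H:2](CCC#N)[N:3]1C`, with a ring of five atoms: C4, N8, O5, C2 and N3, in that order round it. Two bonds are new there. C4-N3 forms between the carbon of the first molecule and the nitrogen of the second, and O5-C2 forms between its oxygen and the carbon of the second. The triple bond C4-N8 drops to a double bond, and the double bond N3-C2 drops to a single bond. The drawn product carries neither formal charge. C2 is drawn there as a stereocentre.

The geometries come from B3LYP-D3(BJ)/def2-SVP and stay the same at both levels; electronic energies in the gas phase are used throughout; reaction energies are differences between the separate, relaxed molecules of the two sides.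

From M06-2X/def2-TZVP to ωB97M-V/def2-TZVP this step's reaction energy goes from -42.2 kcal/mol to -45.3 kcal/mol: the reaction energy shifts by -3.1 kcal/mol.

Among the 74 steps counted for this class, the shift has its median at -2.8 kcal/mol; -3.5 kcal/mol to -1.8 kcal/mol holds eight of ten; this step, one of those counted, lies inside that span.

With a further step of this class in hand, take 2.8 kcal/mol off its reaction energy at M06-2X/def2-TZVP to estimate the one at ωB97M-V/def2-TZVP, usually to within 1.0 kcal/mol (how far that span reaches from its median); that margin is on the change of level alone.

Applied to this step, the rule turns -42.2 kcal/mol into -45.0 kcal/mol (less 2.8 kcal/mol), against -45.3 kcal/mol at ωB97M-V/def2-TZVP, a gap of 0.3 kcal/mol, inside the margin.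

How often such an estimate holds was counted on some computed cases of the class; for further cases it may hold less often.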